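`COC(=O)[N-:8][N+:7](C)=[CH2:3].COC[C:5]#[CH:6]>>COC[C:5]1=[CH:6][CH2:3][N:7](C)[N:8]1C(=O)OC`

`COC(=O)[N-:8][N+:7](C)=[CH2:3].CCO[C:5]#[CH:6]>>CCO[C:5]1=[CH:6][CH2:3][N:7](C)[N:8]1C(=O)OC`

The two reactions shown share their class: either one, taken from left to right as drawn, is a 1,3-dipolar cycloaddition of an azomethine imine to an alkyne.

The methoxymethyl member and the ethoxy member share one left-hand molecule: N8 carries a negative charge and a methyl ester group, and N7 carries a positive charge and a methyl group and is double-bonded to the methylene carbon C3. The other molecule on the left-hand side is a terminal alkyne, with C5 triple-bonded to C6 and a hydrogen on C6. The right-hand side of each member is one neutral molecule with a five-membered ring. The ring atoms, in order, are C5, C6, C3, N7 and N8. The new bonds are C3-C6 and N8-C5. C3-N7 drops to a single bond, and C6-C5 changes from a triple bond to a double bond. No link between two atoms is gone, and the formal charges on N7 and N8 are gone. The one group that is changed sits on C5, an atom whose bonds change, on both sides of the arrow: on the alkyne carbon on the left, on the ring carbon bonded to N8 on the right. The methoxymethyl member has a methylene carbon attached to C5, and the ethoxy member has an oxygen attached to C5.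

The same structures, those optimised in the gas phase, are used in both media; two reaction energies within 1.0 kcal/mol of each other are too close to call; otherwise the more negative one is named as the lower; only the medium changes; the reaction energies stay electronic and at B3LYP-D3(BJ)/def2-SVP; a reaction energy is, for both members, the difference between the separate, relaxed molecules of the two sides, left-hand side subtracted from right-hand side.

For the reaction energy in the gas phase the calculation returns -70.1 kcal/mol for the methoxymethyl member and -73.7 kcal/mol for the ethoxy member; the ethoxy member's reaction energy is the lower of the two, by 3.6 kcal/mol.

The methoxymethyl member has a reaction energy of -63.1 kcal/mol in a conductor-like polarizable continuum model of acetonitrile, the ethoxy member one of -68.0 kcal/mol: the ethoxy member is lower in reaction energy by 4.9 kcal/mol.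

On paper, the ethoxy member's reaction forwards and the methoxymethyl member's backwards add up to an exchange, whose energy is the ethoxy member's reaction energy less the methoxymethyl member's.

From the gas phase to the conductor-like model of acetonitrile, +7.0 kcal/mol is the shift of the methoxymethyl member's reaction energy and +5.7 kcal/mol that of the ethoxy member's; the difference between the two changes by 1.3 kcal/mol, from -3.6 kcal/mol to -4.9 kcal/mol.

In this class, where 263 pairs of 257 reactions are counted, this change of medium shifts a reaction energy by 5.7 kcal/mol and the difference within a pair by 0.6 kcal/mol, median sizes; in eight pairs out of ten the difference changes by at most 1.3 kcal/mol; ranking is possible in the gas phase for 197 pairs: in the conductor-like model of acetonitrile the ranking comes out the same in 179, opposite in none, too close to call in 18; the pairs counted for the class include this pair.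

Looking ahead to the next pair of this class, the difference in the conductor-like model of acetonitrile can be put equal to the one in the gas phase, a rule that is off by 1.3 kcal/mol or less eight times out of ten; the ranking is kept in 179 of 197 ranked pairs; for a single reaction energy the median shift is 5.7 kcal/mol: at least twice a difference's 0.6 kcal/mol; the counts compare one setting with the other and give no verdict on the continuum model.

This pair's own difference changes by 1.3 kcal/mol between the two settings, within the rule's 1.3 kcal/mol; the ethoxy member stays the lower member, in the gas phase and in the conductor-like model of acetonitrile.

How often such an estimate holds was counted on some computed cases of the class; for further cases it may hold less often.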